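`CC[C:8](=[O:3])/[C:7](C(F)(F)F)=[C:1](/C)[O:6][C:5](C)=O>>CC/[C:8]([O:3][C:5](C)=O)=[C:7](\C(F)(F)F)[C:1](C)=[O:6]`

`CC[C:8](=[O:3])/[C:7](c1ccoc1)=[C:1](/C)[O:6][C:5](C)=O>>CC/[C:8]([O:3][C:5](C)=O)=[C:7](\c1ccoc1)[C:1](C)=[O:6]`

One class holds both reactions shown: taken from left to right as drawn, either one is a 1,5-shift of an acyl group between the two oxygens of an enol ester of a 1,3-dicarbonyl compound.

The trifluoromethyl member and the 3-furyl member differ in one group, the one on C7: a trifluoromethyl group in the trifluoromethyl member, a 3-furyl ring in the 3-furyl member. On the left-hand side of each reaction stands an enol ester with a ketone beside it. The ketone carbon is C8, which bears an ethyl group and has O3 as its oxygen; the enol part runs from C7 to C1, and C1 bears a methyl group and O6, which carries the acetyl group through C5. On the right-hand side the ester and the ketone have traded places: the acetyl group sits on O3, the enol part runs from C8 to C7, and C1 is now the ketone carbon, with O6 as its oxygen. The right-hand side has a new bond, O3-C5, and O6-C5 is gone. C8-C7 rises to a double bond, and so does C1-O6. O3-C8 drops to a single bond, and so does C7-C1. The changed group therefore stands on an atom whose bonds change, the middle atom of the chain O3, C8, C7, C1, O6. On the left-hand side C7 is doubly bonded to C1 and next to the ketone carbon C8; on the right-hand side it is doubly bonded to C8 and next to the ketone carbon C1. On both sides one carbon separates it from O3 and one from O6.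

Neither the kind of energy nor the level changes: each number is an electronic reaction energy at B3LYP-D3(BJ)/def2-SVP; the four numbers rest on the structures optimised in the gas phase; two reaction energies within 1.0 kcal/mol of each other are too close to call; otherwise the more negative one is named as the lower; both reaction energies are defined alike: the difference between the reactant and the product, each at its lowest located minimum, with the left-hand side subtracted.

In the gas phase, 1.2 kcal/mol is computed as the reaction energy of the trifluoromethyl member, 0.1 kcal/mol as that of the 3-furyl member; the difference comes to 1.1 kcal/mol, and the lower value belongs to the 3-furyl member.

Taken in a conductor-like polarizable continuum model of toluene, the reaction energy is 1.3 kcal/mol in the trifluoromethyl member's case and 0.1 kcal/mol in the 3-furyl member's; the two differ by 1.2 kcal/mol, with the 3-furyl member the lower.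

The difference, the 3-furyl member's reaction energy less the trifluoromethyl member's, is what a formal exchange would cost or give: the 3-furyl member's reaction forwards together with the trifluoromethyl member's backwards.

The shifts from the gas phase to the conductor-like model of toluene are +0.1 kcal/mol (the trifluoromethyl member) and 0.0 kcal/mol (the 3-furyl member); the difference reads -1.1 kcal/mol in the gas phase and -1.2 kcal/mol in the conductor-like model of toluene and so changes by 0.1 kcal/mol.

Within the class (292 counted pairs from 222 reactions), the median sizes are 0.1 kcal/mol for the shift of a reaction energy and 0.2 kcal/mol for the change of a difference; in eight pairs out of ten the change stays at 0.4 kcal/mol or less; a lower member is named in the gas phase in 76 pairs; in the conductor-like model of toluene that member stays lower in 63, gives way in none, and the call is too close in 13; this pair is part of that count.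

In the case of one more pair from this class, the difference in the gas phase is kept as the estimate in the conductor-like model of toluene, with 0.4 kcal/mol either way covering eight cases out of ten; the lower member stays the lower in 63 of 76 pairs that can be ranked; here the difference is no steadier than a single reaction energy, whose median shift is 0.1 kcal/mol against 0.2 kcal/mol; what is measured is the change of medium, not the error of the continuum model.

This pair: a change of 0.1 kcal/mol in the difference, within the 0.4 kcal/mol that covers eight pairs in ten; the 3-furyl member stays the lower member, in the gas phase and in the conductor-like model of toluene.

How often such an estimate holds was counted on some computed cases of the class; for further cases it may hold less often.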